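Which bonds change in the step `O=[CH:3][N:1](O)[CH2:2][OH:5]>>O[N:1]=[CH2:2].O=[CH:3][OH:5]`, and what margin does its barrier call for on a further step of its class?

At the saddle point the reacting atoms N1, C3, O5 and C2 form a ring of four atoms. In this step a carbon-oxygen bond forms, a carbon-nitrogen bond breaks, a carbon-oxygen bond breaks and a carbon-nitrogen single bond becomes a double bond; the steps of its class, steps that start from one molecule, taken from two public data sets and computed anew, all share this pattern of bonds between the same elements. In the steps of one class the same bonds change and the same ones share an atom; the members have at most 10 non-hydrogen atoms.

The reactant `O=[CH:3][N:1](O)[CH2:2][OH:5]` is a single open-chain molecule built round N1. This nitrogen carries three groups: a hydroxyl group, the formyl carbon C3 and the methylene carbon C2. C3 bears one hydrogen and a doubly bonded oxygen beside its bond to N1. C2 bears two hydrogens and the hydroxyl oxygen O5, which holds one hydrogen of its own. In the drawing C3 and O5 are linked through N1 and C2, with no bond between them. C3-O5 forms, joining the formyl carbon to the hydroxyl oxygen. N1-C3 breaks, and C2-O5 breaks. C2-N1 rises to a double bond. The one molecule has become two: `[CH2:2]=[N:1]O`, the oxime of formaldehyde, whose N1 now bears C2 by a double bond beside its hydroxyl group, and `O=[CH:3][OH:5]`, formic acid, whose C3 now bears O5 as its hydroxyl group.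

The two barriers are taken from the minimum at the reactant end of the path; one level serves throughout, B3LYP-D3(BJ)/def2-SVP, for geometries and harmonic frequencies too; free energies are for an ideal gas at 1 atm, 298.15 K; in this class one molecule passes through the saddle point. The Gibbs free energy of activation is the electronic barrier plus the changes in zero-point energy and thermal enthalpy, plus the entropy term, which is minus the temperature times the change in entropy. For this step the calculation gives 59.7 kcal/mol in electronic energy and 58.1 kcal/mol in free energy: its correction is -1.6 kcal/mol. In the 134 steps counted for this class the median correction is -2.9 kcal/mol, four in five from -4.4 kcal/mol to -1.5 kcal/mol; this step's correction lies inside that range. For a further step of the class: its electronic barrier less 2.9 kcal/mol, margin 1.5 kcal/mol: enough in at least four of five counted steps. Tried on this step: 59.7 kcal/mol with 2.9 kcal/mol taken off comes to 56.8 kcal/mol; the calculation gives 58.1 kcal/mol: 1.3 kcal/mol off, inside the margin.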